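Two bonds have to be made in `FC(F)[C:5]#[N+:7][S-:9].N#CC[N:6]=[CH2:8]>>N#CC[N:6]1[C:5](C(F)F)=[N:7][S:9][CH2:8]1`: C5-N6 and S9-C8. No bond is drawn as broken outright. The drawing also asks for two changes of bond type inside the two reactants: C5-N7 is triple on the left and double on the right, and N6-C8 drops to a single bond. The step drawn here, read from left to right, is a 1,3-dipolar cycloaddition of a nitrile sulfide to an imine.

The nitrile sulfide `FC(F)[C:5]#[N+:7][S-:9]` is a chain of three atoms, C5, N7 and S9. C5 bears the difluoromethyl group, N7 carries a formal positive charge, and S9, bonded to N7 alone, carries a formal negative charge. The imine `N#CC[N:6]=[CH2:8]` offers the double bond N6-C8. N6 bears the cyanomethyl group, and C8 is a methylene end with two hydrogens. The ends of the chain are C5 and S9, and the ends of the imine double bond are N6 and C8, so C5 goes to N6 and S9 goes to C8. The cyano group and the difluoromethyl group stand outside the bonds that change in the drawing.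

The product `N#CC[N:6]1[CH2:8][S:9][N:7]=[C:5]1C(F)F` holds a five-membered ring. Its ring atoms run N6, C8, S9, N7, C5 and back to N6. C5 now bears N6, N7 and the difluoromethyl group, and S9 stands between N7 and C8. The formal charges of the nitrile sulfide are gone in the drawn product.

The drawing leaves two matters open: the place of the transition state on the path and the height of the barrier. Unless something else is named, an energy here is an electronic energy at B3LYP-D3(BJ)/def2-SVP in the gas phase, and a barrier is counted from the complex of the two partners. By bond order is meant the Wiberg bond order in the IAO basis. The path has a single stage.

The atom pairs to look at are C5 with N6 and S9 with C8. In the calculation, 1% into the stretch of the path in which the bonds change, the electronic energy at B3LYP-D3(BJ)/def2-SVP in the gas phase stands at 3.3 kcal/mol above the complex of the two partners; C5-N6 is 2.48 Å long (bond order 0.06), S9-C8 is 3.06 Å long (0.07).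

Where does the transition state lie? The transition state lies at 28% of the stretch of the path in which the bonds change. Judged by how far the bond changes have come at the transition state, 25% on average (under 40% early, over 60% late), the transition state is early; the per cent of the stretch says where it lies on the way, which is another measure.

How high is the barrier? The calculation gives a barrier of 7.1 kcal/mol in electronic energy above the complex of the two partners at B3LYP-D3(BJ)/def2-SVP in the gas phase. Beside it stands a barrier of 9.3 kcal/mol in electronic energy above the complex of the two partners at ωB97M-V/def2-TZVP//B3LYP-D3(BJ)/def2-SVP in the gas phase.

The bonds to read at the saddle point are again C5-N6 and S9-C8. On the computed path, 28% into the stretch of the path in which the bonds change, the electronic energy at B3LYP-D3(BJ)/def2-SVP in the gas phase stands at 7.1 kcal/mol above the complex of the two partners; C5-N6 is 2.05 Å long (bond order 0.31), S9-C8 is 2.82 Å long (0.23). The point at 28% of that stretch is not the path's end: its energy stands 43.2 kcal/mol above the minimum at the product end of the path. The step as drawn comes out with a reaction energy of -36.1 kcal/mol in electronic energy between the minima at the two ends of the path at B3LYP-D3(BJ)/def2-SVP in the gas phase.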